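Read the groups on the reacting atoms in `COc1cccc(-c2cccc[c:2]2[N+:6]#[C-:8])c1>>COc1cccc(-c2cccc[c:2]2[C:8]#[N:6])c1`: C2 is a carbon of a benzene ring, and on it sits N6, which carries a triple bond to the terminal atom C8. The step drawn here, read from left to right, is a rearrangement of an isocyanide to a nitrile.

C8 is bonded to N6 alone and bears no hydrogen. As drawn, N6 has a formal plus charge and C8 a formal minus charge, and these are the two formal charges in the molecule. C2 has three neighbours: N6, a ring carbon with a hydrogen, and a ring carbon that bears the second benzene ring. The group on N6 therefore stands ortho to the link between the rings. The first ring has four hydrogens on its remaining four carbons. The second ring is joined through a single carbon-carbon bond, and it carries a methoxy group meta to that link.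

Two bonds change in this step: C2-N6 breaks and C2-C8 forms. N6 and C8 stay joined by a triple bond on both sides of the arrow. Reactant and product have the same atoms in the same numbers. In `COc1cccc(-c2cccc[c:2]2[C:8]#[N:6])c1` the new bond ties C2 to C8, so C8 now bears the ring carbon and N6, while N6 is the terminal atom of a cyano group, and the drawing carries no formal charges. The methoxy group and the link between the rings stand in the product as in the reactant.

Geometries from B3LYP-D3(BJ)/def2-SVP; on them electronic energies in the gas phase, barriers from the reactant at its lowest located minimum. This step's barrier is 42.5 kcal/mol at B3LYP/def2-SVP and 43.5 kcal/mol at B3LYP-D3(BJ)/def2-SVP: it moves by +1.0 kcal/mol. That move has a median of +0.2 kcal/mol in its class (192 steps computed alike) and runs from -0.1 kcal/mol to +0.4 kcal/mol in eight of ten: this step lies over the upper end of that span. A small median move, +0.2 kcal/mol: on a next step of this class computed alike allow for 0.3 kcal/mol around the barrier at B3LYP/def2-SVP with the median added: so near the sum came to the barrier at B3LYP-D3(BJ)/def2-SVP in eight of ten or more of these steps. Held against this step: the sum, 42.7 kcal/mol, lies 0.8 kcal/mol from the barrier at B3LYP-D3(BJ)/def2-SVP, 43.5 kcal/mol: outside the allowance.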